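In `[C:4](#[CH:8])c1ccc(N/C=C(\C(=O)NCCC)C(=O)c2ccccc2Cl)cc1.O(C)c1ccc(cc1)[N:5]=[N+:9]=[N-:6]>>C(/C(c1c(Cl)cccc1)=O)(=C\Nc1ccc(cc1)-[c:4]1[cH:8][n:5](-c2ccc(cc2)OC)[n:9][n:6]1)C(=O)NCCC`, the alkyne carbon C4 bears the benzene ring of the substrate, and the terminal alkyne carbon C8 bears one hydrogen. Para to C4 on that ring stands an amino nitrogen, and its side chain carries a propyl amide and a chlorobenzoyl group. In the anisyl azide, N5 bears the methoxyphenyl ring, N9 is the central nitrogen and N6 is the terminal one. C8-N5 and C4-N6 form in the reaction as drawn, and a new ring closes through C4, C8, N5, N9 and N6.

The drawing shows a cycloaddition of an azide to a terminal alkyne that gives the 1,4-triazole.

What should this pair cost, judged from the structures? The forecaster was shown the drawings, the changing bonds, the method and the questions, and no number. It reasoned that neither partner was strongly activated. It expected the cost to lie chiefly in bending the azide and the alkyne. The barrier should therefore stay close to that of ordinary pairs of aryl azide and aryl alkyne.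

How should the two forming bonds compare? The forecaster expected a nearly synchronous saddle point with the two lengths close to each other. It expected the aryl group on C4 to hold that carbon slightly further from N6. The forecaster reasoned that the unhindered terminal carbon C8 could come closer to N5. It thought that C8 should carry the larger frontier orbital coefficient of the alkyne. C8-N5 should therefore be slightly the shorter of the two. Both energies and geometries were taken from a neural network potential named OrbMol v2. The potential imitates ωB97M-V/def2-TZVPD. A small network trained on related steps at the potential's target DFT level corrected both geometries and energies.

How far apart do the reacting atoms stand at the saddle point? The optimised structure has 2.11 Å for C8-N5 and 2.20 Å for C4-N6 at the saddle. The guess of 2.15 Å for C8-N5 is 0.04 Å longer than the calculated value. For the second forming bond, the guess of 2.20 Å for C4-N6 is exactly the calculated value. Beside these pictures stands the product, with C8-N5 of length 1.35 Å at the path's end and C4-N6 at 1.36 Å at the path's product end.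

How much bonding does the saddle point hold? Wiberg bond orders and charges come from GFN2-xTB. The forming bonds show a C8-N5 bond order of 0.25 in the transition state and a C4-N6 bond order of 0.25. The bonds inherited from the reactants show a C8-C4 bond order of 2.53, an N5-N9 bond order of 1.43 and an N9-N6 bond order of 2.09.

Which partner gives charge, and which receives it? In the calculation, the substrate has given up electron density at the saddle point, and the anisyl azide has taken up electron density at the transition state.

How high is the climb to this saddle point? Barriers count from the complex of both partners, as gas-phase electronic energy. The climb comes out as an activation barrier of 24.7 kcal/mol. The blind guess of 23.0 kcal/mol for the barrier lies 1.7 kcal/mol under the calculated value. The start is one located arrangement of the partners, in one conformer, which need not be the lowest.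

Where does the step come out in energy? The computation finds a reaction energy of -68.5 kcal/mol between the minima at either end.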